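What does this step do to its atoms, `[H]/N=[C:6](\[O:4]C)[CH:2](C)[C:7]#N>>C[CH:2]=[C:6]=N.C[O:4][C:7]#N`, and what becomes of its barrier?

Start with the groups on the reacting atoms of `[H]/N=[C:6](\[O:4]C)[CH:2](C)[C:7]#N`. C6 is the carbon of an imine unit: it carries a double bond to a nitrogen that bears one hydrogen, and a single bond to O4, the oxygen of a methoxy group. Its neighbour C2 bears one hydrogen, a methyl group and C7, the carbon of a cyano group.

The steps of one class all share one pattern of changing bonds between the same elements; in this step a carbon-oxygen bond forms, a carbon-carbon bond breaks, a carbon-oxygen bond breaks and a carbon-carbon single bond becomes a double bond; the members are steps that start from one molecule, taken from two public data sets and computed anew. The class takes in which changing bonds share an atom and leaves out all else in a structure; in size the members go up to 10 non-hydrogen atoms.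

The reactant holds an open chain of four atoms in the order O4, C6, C2, C7, and every changing bond belongs to that stretch of the molecule. One molecule gives two. The C2-C7 bond breaks, which takes the cyano group off C2. The C6-O4 bond breaks, which takes the methoxy group off C6. The O4-C7 bond forms and joins the two ends of the chain. At the saddle point the reacting atoms C2, C6, O4 and C7 form a ring of four atoms. The C2-C6 bond rises to a double bond in `C[CH:2]=[C:6]=N`, where C6 also bears its double bond to nitrogen and C2 bears the methyl group and one hydrogen. In the other product, `C[O:4][C:7]#N`, O4 bears the methyl group and C7, the cyano carbon.

One level throughout, B3LYP-D3(BJ)/def2-SVP, geometries and harmonic frequencies included; 298.15 K, an ideal gas at 1 atm; in this class one molecule passes through the saddle point; each barrier is taken from the minimum at the reactant end of the path. A Gibbs free energy of activation adds to the electronic barrier the changes in zero-point energy, thermal enthalpy and, times minus the temperature, entropy. -3.9 kcal/mol: that is the correction of this step, whose barrier is 80.3 kcal/mol in electronic energy and 76.4 kcal/mol in free energy. One molecule keeps its translation and nearly all its rotation: the entropy term alone comes to -0.5 kcal/mol. 325 of this class's steps give a median correction of -2.8 kcal/mol; their middle four fifths span -4.6 kcal/mol to -1.5 kcal/mol; the step told here lies inside that range. With only the electronic barrier of a further step in hand: take off 2.8 kcal/mol, keep 1.8 kcal/mol as margin; at least four of five counted steps lay inside. The rule's answer for this step is 77.5 kcal/mol, the calculated barrier 76.4 kcal/mol; they part by 1.1 kcal/mol: inside the margin.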